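`[N-:7]=[N+:5]=[O:1].CCOC(=O)[C:4]1=[CH:2]CCCC1>>CCOC(=O)[C@:4]12CCCC[C@H:2]1[O:1][N:5]=[N:7]2`

`[N-:7]=[N+:5]=[O:1].CC[C:4]1=[CH:2]CCCC1>>CC[C@:4]12CCCC[C@H:2]1[O:1][N:5]=[N:7]2`

As drawn, from left to right, either reaction is a 1,3-dipolar cycloaddition of nitrous oxide to an alkene.

What stays the same in the ethoxycarbonyl member and the ethyl member is nitrous oxide and the six-membered carbon ring. Nitrous oxide is drawn as a chain of three atoms: N7 at one end with a negative charge, N5 in the middle with a positive charge, O1 at the other end. The ring is a cyclohexene with its double bond between C2 and C4, and C2 carries a hydrogen. In both reactions the oxygen end of the chain bonds to C2, so O1-C2 forms, and the nitrogen end bonds to C4, so N7-C4 forms. No bond breaks as drawn. C2-C4 drops to a single bond, and O1-N5 drops to a single bond. The one group that changes stands on C4. The ethoxycarbonyl member has the ester group there, joined to the ring through its carbonyl carbon, and the ethyl member has a chain of two carbons. C4 takes a new bond, so the changed group sits directly on a reacting atom. Each product has a new ring of five atoms, C2, O1, N5, N7 and C4, fused to the six-membered ring along C2-C4, with N5 and N7 joined by a double bond and the group of each member on C4.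

The energies in both media rest on the geometries optimised in the gas phase; the numbers compared are electronic energies at B3LYP-D3(BJ)/def2-SVP; the zero of both barriers is the separated molecules; which barrier is the lower is said only for gaps over 1.0 kcal/mol.

In the gas phase one finds a barrier of 24.9 kcal/mol for the ethoxycarbonyl member and of 24.2 kcal/mol for the ethyl member; with 0.7 kcal/mol between the two, the barriers are too close to call.

In a conductor-like polarizable continuum model of toluene the calculation gives 25.4 kcal/mol for the ethoxycarbonyl member and 24.0 kcal/mol for the ethyl member; between the two lies a gap of 1.4 kcal/mol, the ethyl member being the lower.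

Going from the gas phase to the conductor-like model of toluene, the barrier of the ethoxycarbonyl member moves by +0.5 kcal/mol, that of the ethyl member by -0.2 kcal/mol; the ethyl member's barrier less the ethoxycarbonyl member's makes a gap of -0.7 kcal/mol before the change and of -1.4 kcal/mol after, a move of 0.7 kcal/mol.

Across 214 counted pairs of 201 reactions in this class, the same change of medium moves a barrier by 0.2 kcal/mol in the median and a pair's gap by 0.2 kcal/mol, sizes without sign; eight of ten gaps move by 0.5 kcal/mol or less; where the gap is called in the gas phase, in 120 pairs, the order holds in the conductor-like model of toluene in 114, turns in none and is too close to call in 6; this pair is among those counted.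

If a further pair of this class is in question, the gap in the conductor-like model of toluene is usually found within 0.5 kcal/mol of the gap in the gas phase; the barriers themselves move no further in this class: 0.2 kcal/mol in the median against 0.2 kcal/mol; the 0.5 kcal/mol comes from the spread of the gaps' moves and says nothing of the error of the continuum model.

With 0.7 kcal/mol, the move of this pair's gap lies beyond the allowance of 0.5 kcal/mol; in the gas phase the two are too close to call; in the conductor-like model of toluene the ethyl member has the lower barrier.

How often such an estimate holds was counted on some computed cases of the class; for further cases it may hold less often.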